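`COC(=O)C[C:1]#[N+:9][S-:2].FC(F)(F)[C:4]#[CH:3]>>COC(=O)C[c:1]1[n:9][s:2][cH:3][c:4]1C(F)(F)F`

`COC(=O)C[C:1]#[N+:9][S-:2].c1ccc([C:4]#[CH:3])nc1>>COC(=O)C[c:1]1[n:9][s:2][cH:3][c:4]1-c1ccccn1`

The two reactions shown share their class: either one, taken from left to right as drawn, is a 1,3-dipolar cycloaddition of a nitrile sulfide to an alkyne.

Same in both reactions: the nitrile sulfide on the left-hand side, with the atoms C1, N9 and S2 in a row, C1 triple-bonded to N9, a formal plus on N9 and a formal minus on S2, and a methylene on C1 that leads to the methyl ester group. Its partner in each case is a terminal alkyne, C4 triple-bonded to C3, with a hydrogen on C3. The right-hand side of each reaction is one molecule holding a five-membered ring. Going round that ring: C1, N9, S2, C3, C4, and back to C1. Two new bonds, for both members alike: C1-C4 forms and S2-C3 forms. Gone are the triple bonds between C1 and N9 and between C4 and C3; each of these atom pairs is still bonded on the right-hand side, as neighbours in the ring. The formal charges are gone too. The one changed group stands on C4. In the trifluoromethyl member it is the trifluoromethyl group, bound through its carbon; in the 2-pyridyl member it is the 2-pyridyl ring, bound through the ring carbon next to the pyridine nitrogen. On the left-hand side the group sits directly on the alkyne carbon C4. On the right-hand side it sits on that same atom, now a ring carbon with C1 and C3 as neighbours: in both members, directly on an atom whose bonds change.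

Reactants and products keep their gas-phase structures, and the solvent model is applied to these in a single-point calculation; right-hand side less left-hand side, taken between the separate, relaxed molecules of the two sides: that is either member's reaction energy; the level B3LYP-D3(BJ)/def2-SVP and electronic energy are common to the four reaction energies; which member has the lower, that is the more negative, reaction energy is said only for differences above 1.0 kcal/mol.

In the gas phase the reaction energy of the trifluoromethyl member is -90.5 kcal/mol and that of the 2-pyridyl member -88.4 kcal/mol: the trifluoromethyl member is lower in reaction energy by 2.1 kcal/mol.

The trifluoromethyl member's reaction energy in a conductor-like polarizable continuum model of acetonitrile amounts to -85.8 kcal/mol, the 2-pyridyl member's to -82.8 kcal/mol: the trifluoromethyl member is lower in reaction energy by 3.0 kcal/mol.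

The difference, the 2-pyridyl member's reaction energy less the trifluoromethyl member's, is itself a reaction energy: that of a formal exchange, the 2-pyridyl member's reaction run forwards and the trifluoromethyl member's run backwards.

Putting the conductor-like model of acetonitrile in place of the gas phase shifts the trifluoromethyl member's reaction energy by +4.7 kcal/mol and the 2-pyridyl member's by +5.6 kcal/mol; the difference reads +2.1 kcal/mol in the gas phase and +3.0 kcal/mol in the conductor-like model of acetonitrile and so changes by 0.9 kcal/mol.

From 325 reactions of this class 434 pairs were formed and counted: the median shift of a reaction energy is 3.4 kcal/mol in size, the median change of a difference 0.4 kcal/mol; eight in ten differences change by 0.9 kcal/mol or less; ranking is possible in the gas phase for 229 pairs: in the conductor-like model of acetonitrile the ranking comes out the same in 196, opposite in 6, too close to call in 27; the pairs counted for the class include this pair.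

For a pair of the class that was not counted, the difference in the gas phase is kept as the estimate in the conductor-like model of acetonitrile, with 0.9 kcal/mol either way covering eight cases out of ten; in 196 of the 229 ranked pairs the lower member stays the same; for a single reaction energy the median shift is 3.4 kcal/mol: at least twice a difference's 0.4 kcal/mol; the counts compare one setting with the other and give no verdict on the continuum model.

This pair's own difference changes by 0.9 kcal/mol between the two settings, within the rule's 0.9 kcal/mol; and the trifluoromethyl member keeps the lower reaction energy from the gas phase to the conductor-like model of acetonitrile.

How often such an estimate holds was counted on some computed cases of the class; for further cases it may hold less often.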